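What can be read off before anything is computed? `[CH2:1]=[C:8](F)[CH:3]=[O:6]` carries a fluorine on C8, and C8 stands between the methylene end C1 and the aldehyde carbon C3, which bears O6. `[CH2:4]=[CH:7]OCC` has its ethoxy group on C7, and C4 is a plain methylene end.

What has to be settled next is the pairing. The chain C1, C8, C3, O6 has two ends and the double bond between C4 and C7 has two ends, so two connections are possible. On path 1 and path 2, C1-C4 forms and O6-C7 forms: `F[C:8](=[CH2:1])[CH:3]=[O:6].CCO[CH:7]=[CH2:4]>>CCO[C@H:7]1[O:6][CH:3]=[C:8](F)[CH2:1][CH2:4]1`. On path 3 and path 4, C1-C7 forms and O6-C4 forms: `F[C:8](=[CH2:1])[CH:3]=[O:6].CCO[CH:7]=[CH2:4]>>CCO[C@@H:7]1[CH2:1][C:8](F)=[CH:3][O:6][CH2:4]1`. In all four, C3-O6 drops to a single bond, C1-C8 drops to a single bond, C4-C7 drops to a single bond, and C8-C3 rises to a double bond. Path 1 and path 2 end at `CCO[C@@H]1CCC(F)=CO1`, and path 3 and path 4 end at `CCO[C@H]1COC=C(F)C1`. The reacting atoms form a ring of six atoms at each of the four transition states. Path 1 and path 3 are endo, and path 2 and path 4 are exo.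

What should one look for from the structures alone? The forecaster reasoned that the fluorine and the carbonyl oxygen would pull electron density out of the chain. It expected the ethoxy group to push density mostly onto C4. The forecaster argued that C4 should therefore bond to C1 and that O6 should close onto C7, where the ethoxy group could best carry positive character. The forecaster expected that path 1 and path 2 would lie below path 3 and path 4. For the other connection it reasoned that the charge separation would work against the substituents. Within the first pair the forecaster expected that endo would lie slightly below exo, through attraction between the ether oxygen and the chain. Within the second pair it expected that exo would lie below endo, since the ethoxy group and the fluorine would repel each other.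

Unless something else is named, an energy here is an electronic energy at ωB97M-V/def2-TZVP on geometries from B3LYP-D3(BJ)/def2-SVP in the gas phase, and a barrier is counted from the separated molecules. Now the four barriers. The blind forecast that the barriers would rise in the order path 1, path 2, path 4 and path 3 does not hold: in rising order of the barrier in electronic energy above the separated molecules at ωB97M-V/def2-TZVP//B3LYP-D3(BJ)/def2-SVP in the gas phase: path 1, 19.8 kcal/mol, and path 2, 20.5 kcal/mol, about the same; path 3, 32.6 kcal/mol; path 4, 34.8 kcal/mol.

Path 1 and path 2 need a second look. The barrier in electronic energy above the separated molecules at ωB97M-V/def2-TZVP//B3LYP-D3(BJ)/def2-SVP in the gas phase of path 2 and that of path 1 lie 0.7 kcal/mol apart, which counts as about the same. Path 1 and path 2 lie too close to name a winner. What separates the two connections in energy? The barrier in electronic energy above the separated molecules at ωB97M-V/def2-TZVP//B3LYP-D3(BJ)/def2-SVP in the gas phase of path 1 lies 12.8 kcal/mol below that of path 3. The barrier in electronic energy above the separated molecules at ωB97M-V/def2-TZVP//B3LYP-D3(BJ)/def2-SVP in the gas phase of path 1 lies 15.0 kcal/mol below that of path 4.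

A sceptic asks next whether these gaps hang on the level. The geometries' own level offers an 11.7 kcal/mol barrier in electronic energy above the separated molecules at B3LYP-D3(BJ)/def2-SVP in the gas phase on path 1. Next comes a 12.2 kcal/mol barrier in electronic energy above the separated molecules at B3LYP-D3(BJ)/def2-SVP in the gas phase on path 2. Beside these stands a 24.8 kcal/mol barrier in electronic energy above the separated molecules at B3LYP-D3(BJ)/def2-SVP in the gas phase on path 3. Then there is a 26.8 kcal/mol barrier in electronic energy above the separated molecules at B3LYP-D3(BJ)/def2-SVP in the gas phase on path 4.

What do the four saddle points look like? The charges are IAO charges and the bond orders are of Wiberg's kind, in the IAO basis, at B3LYP-D3(BJ)/def2-SVP. The optimised structures have C1-C4 at 1.93 Å and O6-C7 at 2.53 Å at the transition state of path 1, and C1-C4 at 1.99 Å and O6-C7 at 2.42 Å at the transition state of path 2. The other connection shows C1-C7 at 1.99 Å and O6-C4 at 2.10 Å at the transition state of path 3, and C1-C7 at 2.06 Å and O6-C4 at 2.01 Å at the transition state of path 4.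

Where along the path does each one stand? The transition state of path 1 is early, and the transition state of path 2 is early. The transition state of path 3 is central, and the transition state of path 4 is central. Which of the two new bonds has come further on path 1 and path 2? At the transition state of path 1, O6-C7 is less advanced than C1-C4, and at the transition state of path 2, C1-C4 is further along than O6-C7.

Where does the charge sit at these saddle points? O6 is the atom to ask about. In rising order of the charge on O6 at the transition state: path 1, -0.50 e, and path 2, -0.49 e, about the same; path 3, -0.41 e, and path 4, -0.41 e, about the same.

Does the charge on O6 go along with the barrier here?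

Among the four paths, in every pair that differs in both, the lower barrier in electronic energy above the separated molecules at ωB97M-V/def2-TZVP//B3LYP-D3(BJ)/def2-SVP in the gas phase goes with the more negative charge on O6 at the transition state; in one further pair the barrier differs though that charge does not.

Now the reaction energies. In rising order of the reaction energy in electronic energy between the separate, relaxed molecules of the two sides at ωB97M-V/def2-TZVP//B3LYP-D3(BJ)/def2-SVP in the gas phase: path 1, -33.2 kcal/mol, and path 2, -33.2 kcal/mol, about the same; path 3, -25.4 kcal/mol, and path 4, -25.4 kcal/mol, about the same.

Does the reaction energy go along with the barrier here?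

Among the four paths, in every pair that differs in both, the lower barrier in electronic energy above the separated molecules at ωB97M-V/def2-TZVP//B3LYP-D3(BJ)/def2-SVP in the gas phase goes with the lower reaction energy between the separate, relaxed molecules of the two sides; in one further pair the barrier differs though the reaction energy does not.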